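The forecaster could see the structures and which bonds change, and you can see them too: `C[N:9]=[N+:6]=[N-:7].C[C:4](C)=[CH:3]C1CCC1>>C[N:9]1[N:6]=[N:7][C:4](C)(C)[C@H:3]1C1CCC1`. It could see no number at all: no energy, no length, no bond order. The step drawn here, read from left to right, is a 1,3-dipolar cycloaddition of an azide to an alkene. Partner A is `C[N:9]=[N+:6]=[N-:7]`, which bears N6, N7 and N9, and partner B is `C[C:4](C)=[CH:3]C1CCC1`, which bears C3 and C4.

Read the drawing with me. N6 sits in the middle of the azide, bonded to N9 and N7, and N9 carries the methyl group. On the other partner, C4 carries two methyl groups, while C3 carries one hydrogen and the cyclobutyl ring, a ring of four carbons. Which bonds must form? N9 joins C3 and N7 joins C4, so a five-membered ring closes. C3-C4 and N9-N6 each drop to a single bond. Those are all the facts you get from the drawing.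

So what would you forecast from that alone? Take the barrier. The forecaster reasoned that an alkene without electronic activation would give the azide no help. It reasoned that the two methyl groups and the cyclobutyl ring should push the barrier up further, toward the upper end of what it assumed for simple alkenes.

And the lengths of the forming bonds? The forecaster mistook N9 for the electrophilic end, which in an azide is the terminal nitrogen, here N7, and argued that this supposed character of N9 would steer bond formation toward C3. It thought that the two methyl groups on C4 would hold N7 back. The forecaster concluded that N9-C3 would be the shorter forming bond and that N7-C4 would be the longer one.

What would the saddle point look like? The forecaster reasoned that two new sigma bonds at the price of two pi bonds should release energy, and it judged that the transition state would be early.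

Now open the calculation. How many stages does the path have? The path runs in one stage.

Take the two forming bonds one at a time, and start with the bond at C3. The optimised structures have an N9-C3 distance of 1.47 Å at the product end of the path and an N9-C3 distance of 2.21 Å at the transition state. The forecast of 2.10 Å for N9-C3 is 0.11 Å shorter than the calculated value and counts as a hit.

Now the bond at C4. Here you find an N7-C4 distance of 1.50 Å at the product end of the path and an N7-C4 distance of 2.12 Å at the transition state. The forecast of 2.32 Å for N7-C4 is 0.20 Å longer than the calculated value. Side by side, N7-C4 at the transition state, 2.12 Å, is shorter than N9-C3, 2.21 Å. The blind forecast that N9-C3 would be the shorter forming bond does not hold.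

How far have the bonds come at the saddle point? You need a yardstick for that: bond orders are Wiberg bond orders in the IAO basis and charges are IAO charges, at B3LYP-D3(BJ)/def2-SVP. The calculation has N9-C3 with a bond order of 0.30 at the transition state and N7-C4 with a bond order of 0.35. What about the bonds that were already there? In the same structure you meet N9-N6 with a bond order of 1.44, N6-N7 with a bond order of 2.05 and C3-C4 with a bond order of 1.48. Put the forming bonds on a scale from reactant to product: N9-C3 has covered 31% of the way to its product bond order, and N7-C4 has covered 37% of the way to its product bond order. The two forming bonds have made 34% of their change in bond order on average. The blind forecast that the transition state would be early holds: the saddle point is early.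

That leaves the energy. For the convention, energies are given in electronic energy at PBE0-D3(BJ)/def2-TZVP//B3LYP-D3(BJ)/def2-SVP in the gas phase and a barrier is counted from the separated molecules, unless something else is named. For the step as a whole, the calculation has a reaction energy that comes to -32.3 kcal/mol in electronic energy between the separate, relaxed molecules of the two sides at PBE0-D3(BJ)/def2-TZVP//B3LYP-D3(BJ)/def2-SVP in the gas phase. What does it cost each partner to reach the saddle point? The electronic distortion energy of partner B at B3LYP-D3(BJ)/def2-SVP in the gas phase, 9.2 kcal/mol, is smaller than that of partner A, 22.2 kcal/mol. Bring in the attraction between the two and you can close the balance: the 22.2 kcal/mol of electronic energy to distort partner A, the 9.2 kcal/mol of electronic energy to distort partner B and the electronic interaction energy of -17.1 kcal/mol between them add up to the barrier of 14.3 kcal/mol in electronic energy above the separated molecules at B3LYP-D3(BJ)/def2-SVP in the gas phase. Then comes an 18.5 kcal/mol barrier in electronic energy above the separated molecules at PBE0-D3(BJ)/def2-TZVP//B3LYP-D3(BJ)/def2-SVP in the gas phase. The blind forecast of 28.5 kcal/mol for the barrier in electronic energy above the separated molecules at PBE0-D3(BJ)/def2-TZVP//B3LYP-D3(BJ)/def2-SVP in the gas phase lies 10.0 kcal/mol over the calculated value.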